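Notes to self, reading the drawing first: `C[N+:4](=[CH2:1])[N-:6]C(=O)C(F)(F)F.CC(=O)N[CH:8]=[CH2:9]>>CC(=O)N[C@@H:8]1[N:6](C(=O)C(F)(F)F)[N:4](C)[CH2:1][CH2:9]1`. C1 is a bare methylene end on N4. N4 carries a methyl group and the formal plus charge. N6, next to it, carries the formal minus charge and a trifluoroacetyl group. In the other molecule, C9 is a methylene end. C8 carries one hydrogen and the acetamido group, attached through its nitrogen.

The step drawn here, read from left to right, is a 1,3-dipolar cycloaddition of an azomethine imine to an alkene.

C1-C9 and N6-C8 are the new bonds. C1-N4 drops to a single bond, and C9-C8 drops to a single bond. The product `CC(=O)N[C@H]1CCN(C)N1C(=O)C(F)(F)F` has a five-membered ring.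

What to make of this from the structures alone? The forecaster reasoned that the acetamido nitrogen would push electron density onto C9. It reasoned that C9 would be the nucleophilic end and that C1 would be the electrophilic carbon. The forecaster thought the trifluoroacetyl group would reduce the nucleophilicity of N6, but it judged donation from the alkene into C1 to be the dominant interaction. The forecaster concluded that the barrier should be low.

For the reaction energy, the forecaster reasoned that two new sigma bonds would replace two pi bonds and that the charge separation would be quenched. It thought that losing the delocalization into the trifluoroacetyl carbonyl and the conjugation at the acetamido nitrogen would count against that. It expected the balance to be clearly exothermic.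

Now the calculation. Unless something else is named, an energy here is an electronic energy at ωB97M-V/def2-TZVP on geometries from B3LYP-D3(BJ)/def2-SVP in the gas phase and a barrier is counted from the separated molecules. The transition state computed for this step is the endo one. The step comes out with a 7.4 kcal/mol barrier at ωB97M-V/def2-TZVP//B3LYP-D3(BJ)/def2-SVP in the gas phase, in electronic energy, above the separated molecules. The blind forecast of 9.0 kcal/mol for the barrier in electronic energy above the separated molecules at ωB97M-V/def2-TZVP//B3LYP-D3(BJ)/def2-SVP in the gas phase proved 1.6 kcal/mol too high, which counts as a hit.

Next, the same saddle point in other kinds of energy. Zero-point energy comes in with a 9.4 kcal/mol barrier at ωB97M-V/def2-TZVP//B3LYP-D3(BJ)/def2-SVP in the gas phase, in electronic energy with zero-point energy, above the separated molecules. Enthalpy then brings an 8.6 kcal/mol barrier at ωB97M-V/def2-TZVP//B3LYP-D3(BJ)/def2-SVP in the gas phase, in enthalpy, above the separated molecules.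

The free energy of activation is the difference in Gibbs free energy between the transition state and the starting point, the quantity that enters a rate constant.

The harmonic treatment gives a 24.1 kcal/mol barrier at ωB97M-V/def2-TZVP//B3LYP-D3(BJ)/def2-SVP in the gas phase, in free energy (harmonic, 1 atm), above the separated molecules. Treating the low modes after Grimme gives a 24.3 kcal/mol barrier at ωB97M-V/def2-TZVP//B3LYP-D3(BJ)/def2-SVP in the gas phase, in free energy (low modes after Grimme, 1 atm), above the separated molecules. Changing the standard state brings a 22.2 kcal/mol barrier at ωB97M-V/def2-TZVP//B3LYP-D3(BJ)/def2-SVP in the gas phase, in free energy (harmonic, 1 M), above the separated molecules. Both changes at once give a 22.4 kcal/mol barrier at ωB97M-V/def2-TZVP//B3LYP-D3(BJ)/def2-SVP in the gas phase, in free energy (low modes after Grimme, 1 M), above the separated molecules.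

So far every count began from the separated molecules. The other starting point is the complex that they form. That zero gives a 13.6 kcal/mol barrier at ωB97M-V/def2-TZVP//B3LYP-D3(BJ)/def2-SVP in the gas phase, in electronic energy, above the complex of the two partners. In free energy the same zero gives a 15.6 kcal/mol barrier at ωB97M-V/def2-TZVP//B3LYP-D3(BJ)/def2-SVP in the gas phase, in free energy (harmonic, 1 M), above the complex of the two partners.

How far apart do the two zeros lie? Counted from the complex of the two partners the barrier in electronic energy at B3LYP-D3(BJ)/def2-SVP in the gas phase is 11.1 kcal/mol higher than counted from the separated molecules. Keep basis-set superposition in mind: with a double-zeta basis, partners that sit close use each other's basis functions, so the complex and the saddle point both come out a few kcal/mol too low relative to the separated molecules.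

Now to where the step leads. The path ends with a reaction energy of -35.1 kcal/mol at ωB97M-V/def2-TZVP//B3LYP-D3(BJ)/def2-SVP in the gas phase, in electronic energy, between the minima at the two ends of the path. The step also shows a reaction energy of -30.2 kcal/mol at B3LYP-D3(BJ)/def2-SVP in the gas phase, in electronic energy, between the minima at the two ends of the path. The two sides show a reaction energy of -46.6 kcal/mol at ωB97M-V/def2-TZVP//B3LYP-D3(BJ)/def2-SVP in the gas phase, in electronic energy, between the separate, relaxed molecules of the two sides. As for the balance of the step, the blind forecast of -35.0 kcal/mol for the reaction energy in electronic energy between the separate, relaxed molecules of the two sides at ωB97M-V/def2-TZVP//B3LYP-D3(BJ)/def2-SVP in the gas phase proved 11.6 kcal/mol too high.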